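The ring of five atoms in which the bonds change can be read off the reaction as drawn: `C[C:6](C)=[S+:8][O-:1].FC(F)[C:2]#[CH:9]>>C[C:6]1(C)[S:8][O:1][CH:9]=[C:2]1C(F)F`. C6, S8 and O1 belong to `C[C:6](C)=[S+:8][O-:1]`; C2 and C9 belong to `[CH:9]#[C:2]C(F)F`. C6-C2 is a new bond, and O1-C9 is a new bond. C6-S8 drops to a single bond, and C2-C9 drops to a double bond. As drawn, from left to right, this step is a 1,3-dipolar cycloaddition of a sulfine (a thiocarbonyl oxide) to an alkyne.

Before anyone quotes one number for this step, what has to be known? Which kind of energy is meant? From which zero is it counted? One saddle point can carry several correct numbers, so each of them has to arrive with its description attached.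

A convention comes first: barriers are counted from the separated molecules; unless something else is named they are given in electronic energy, in the gas phase, at ωB97M-V/def2-TZVP//B3LYP-D3(BJ)/def2-SVP. On that footing the saddle point carries a 20.8 kcal/mol barrier in electronic energy above the separated molecules at ωB97M-V/def2-TZVP//B3LYP-D3(BJ)/def2-SVP in the gas phase.

Zero-point energy is the vibrational energy that a molecule keeps even in its vibrational ground state. What happens to the barrier once that term enters? The calculation finds a 22.1 kcal/mol barrier in electronic energy with zero-point energy above the separated molecules at ωB97M-V/def2-TZVP//B3LYP-D3(BJ)/def2-SVP in the gas phase. Does enthalpy move the saddle point again? Here the value is a 21.4 kcal/mol barrier in enthalpy above the separated molecules at ωB97M-V/def2-TZVP//B3LYP-D3(BJ)/def2-SVP in the gas phase. For free energy the climb comes out as a 35.2 kcal/mol barrier in free energy (harmonic, 1 atm) above the separated molecules at ωB97M-V/def2-TZVP//B3LYP-D3(BJ)/def2-SVP in the gas phase. Is that number safe from the treatment of the low modes? The alternative treatment brings a 35.7 kcal/mol barrier in free energy (low modes after Grimme, 1 atm) above the separated molecules at ωB97M-V/def2-TZVP//B3LYP-D3(BJ)/def2-SVP in the gas phase. One choice is still open, the standard state. Changing it leaves a 33.8 kcal/mol barrier in free energy (low modes after Grimme, 1 M) above the separated molecules at ωB97M-V/def2-TZVP//B3LYP-D3(BJ)/def2-SVP in the gas phase.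

Every barrier so far starts from the separated molecules. What happens if the count begins once the two partners have come together? The climb to the same saddle point is then a 27.0 kcal/mol barrier in electronic energy above the complex of the two partners at ωB97M-V/def2-TZVP//B3LYP-D3(BJ)/def2-SVP in the gas phase. The free-energy counterpart is a 29.2 kcal/mol barrier in free energy (low modes after Grimme, 1 M) above the complex of the two partners at ωB97M-V/def2-TZVP//B3LYP-D3(BJ)/def2-SVP in the gas phase. How far apart do the two zeros lie? Counted from the complex of the two partners the barrier in electronic energy at B3LYP-D3(BJ)/def2-SVP in the gas phase is 9.8 kcal/mol higher than counted from the separated molecules. One caution: in a basis of this size each partner borrows the other's basis functions once the two are close, which lowers the complex and the transition state by a few kcal/mol against the separated molecules (basis-set superposition).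

Where does the step lead? The path ends with a reaction energy of -55.2 kcal/mol in electronic energy between the minima at the two ends of the path at B3LYP-D3(BJ)/def2-SVP in the gas phase. The step closes with a reaction energy of -46.3 kcal/mol in electronic energy between the minima at the two ends of the path at ωB97M-V/def2-TZVP//B3LYP-D3(BJ)/def2-SVP in the gas phase.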